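How high is the barrier of this cycloaddition when the group on the nitrogen is phenyl, and how high when it is (methoxycarbonyl)methyl?

Start with the drawings, which already tell us a good deal. The phenyl member is `c1ccc([N+:8](=[CH2:6])[O-:9])cc1.CO[CH:5]=[CH2:7]>>CO[C@@H:5]1[CH2:6][N:8](c2ccccc2)[O:9][CH2:7]1`, and the other member is `COC(=O)C[N+:8](=[CH2:6])[O-:9].CO[CH:5]=[CH2:7]>>COC(=O)C[N:8]1[CH2:6][C@@H:5](OC)[CH2:7][O:9]1`. In each, the three-atom dipole runs from the methylene end C6 through N8 to O9. Its partner is the same molecule both times, `[CH2:7]=[CH:5]OC`, with the methoxy group on C5 and a methylene end at C7. Two bonds form, C6-C5 and O9-C7, and a ring of five atoms closes. C6-N8 and C5-C7 each drop to a single bond. The one change sits on N8, which forms no new bond itself but stands between C6 and O9, and each of those atoms forms one. In the phenyl member, a ring carbon is joined straight to N8. In the other member, a methylene group stands between N8 and the ester group.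

Now take what could be guessed from structures alone. The forecaster reasoned that the methoxy group would make the alkene the donor, and that anything lowering the accepting orbital of the dipole should reduce the barrier. It expected the phenyl group to do this directly, by conjugation with the nitrogen-carbon double bond. The ester group should act only inductively through its methylene spacer, and that member should also give up some conformational freedom. The forecaster assumed a cost for the phenyl member as well, in conjugation partly broken at N8. The forecaster judged that the electronic effect and an attractive contact between the aryl ring and the vinyl ether would outweigh that cost. The forecaster concluded that the phenyl member would have the lower barrier and guessed a figure for the gap.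

Energies are given in electronic energy at ωB97M-V/def2-TZVP//B3LYP-D3(BJ)/def2-SVP in the gas phase and a barrier is counted from the separated molecules, unless something else is named. The blind forecast that the phenyl member would have the lower barrier holds: the barrier in electronic energy above the separated molecules at ωB97M-V/def2-TZVP//B3LYP-D3(BJ)/def2-SVP in the gas phase for the (methoxycarbonyl)methyl member, 17.9 kcal/mol, is higher than that for the phenyl member, 15.9 kcal/mol. On the size of the difference, the blind forecast of 1.5 kcal/mol for the gap by which the phenyl member would lie below the other, both barriers taken in electronic energy above the separated molecules at ωB97M-V/def2-TZVP//B3LYP-D3(BJ)/def2-SVP in the gas phase, came out 0.5 kcal/mol too small, which counts as a hit. Across the pair, the barrier in electronic energy above the separated molecules at ωB97M-V/def2-TZVP//B3LYP-D3(BJ)/def2-SVP in the gas phase of the (methoxycarbonyl)methyl member lies 2.0 kcal/mol above that of the phenyl member.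

Next come the transition states. Each member reaches an exo transition state with a ring of five reacting atoms. The change on N8 stands beside C6 and O9, and the bonds to ask about are C6-C5 and O9-C7. For the progress of these bonds, the bond orders are of Wiberg's kind, in the IAO basis, at B3LYP-D3(BJ)/def2-SVP. The two members are about the same in the mean share of their change in bond order that the two forming bonds have made, the share of its change in bond order that C6-C5 has made, the share of its change in bond order that O9-C7 has made and the synchronicity, all at the transition state. As for position along the path, the transition state is central in both members.

At the product end of the step, the reaction energy in electronic energy between the separate, relaxed molecules of the two sides at ωB97M-V/def2-TZVP//B3LYP-D3(BJ)/def2-SVP in the gas phase for the phenyl member, -34.1 kcal/mol, is lower than that for the (methoxycarbonyl)methyl member, -32.9 kcal/mol. Finally, turn to the method behind the geometries, where the barrier in electronic energy above the separated molecules at B3LYP-D3(BJ)/def2-SVP in the gas phase for the phenyl member, 10.1 kcal/mol, is lower than that for the (methoxycarbonyl)methyl member, 12.1 kcal/mol.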